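`COC(=O)C[C:5]#[N+:6][S-:8].c1ccc([C:7]#[CH:2])nc1>>COC(=O)C[c:5]1[n:6][s:8][c:7](-c2ccccn2)[cH:2]1`

`COC(=O)C[C:5]#[N+:6][S-:8].c1csc([C:7]#[CH:2])c1>>COC(=O)C[c:5]1[n:6][s:8][c:7](-c2cccs2)[cH:2]1`

As drawn, from left to right, either reaction is a 1,3-dipolar cycloaddition of a nitrile sulfide to an alkyne.

The nitrile sulfide is the same molecule in the 2-pyridyl member and the 2-thienyl member. Its carbon C5 carries a methylene group, and that methylene carries a methyl ester. C5 is triply bonded to N6, which bears the formal positive charge, and N6 is bonded to S8, which bears the formal negative charge. The partner in each member is a terminal alkyne, with C2 and C7 joined by a triple bond. C2 carries one hydrogen and C7 carries a ring.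

In both members two bonds form, C5-C2 and S8-C7, and no bond is drawn as breaking. C5-N6 and C2-C7, drawn as triple bonds in the reactants, are drawn as ring bonds in the products.

The one group that differs is the ring on C7, an atom that gains a bond. The 2-pyridyl member has a pyridine ring there, joined through the carbon next to its nitrogen. The 2-thienyl member has a thiophene ring, joined through the carbon next to its sulfur.

Each product is an isothiazole, a five-membered ring of three carbons, one nitrogen and one sulfur. One ring carbon carries the methylene ester, another carries the group that differs, and the ring carbon between these two carries a hydrogen.

Each structure is the one optimised in the gas phase, with the solvent model added by a single-point calculation; two barriers that lie 1.0 kcal/mol or less apart count as too close to call; all barriers here are electronic energies from one level, B3LYP-D3(BJ)/def2-SVP; the zero of both barriers is the separated molecules.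

The 2-pyridyl member's barrier stands at 3.2 kcal/mol and the 2-thienyl member's at 4.8 kcal/mol in the gas phase: the two lie 1.6 kcal/mol apart, and the 2-pyridyl member has the lower barrier.

In a conductor-like polarizable continuum model of acetonitrile the calculation gives 7.7 kcal/mol for the 2-pyridyl member and 8.6 kcal/mol for the 2-thienyl member, a gap of 0.9 kcal/mol: too close to call.

The change from the gas phase to the conductor-like model of acetonitrile moves the 2-pyridyl member's barrier by +4.5 kcal/mol and the 2-thienyl member's by +3.8 kcal/mol; taken as the 2-thienyl member's barrier less the 2-pyridyl member's, the gap is +1.6 kcal/mol in the gas phase and +0.9 kcal/mol in the conductor-like model of acetonitrile, a move of 0.7 kcal/mol.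

With 312 pairs of 247 reactions of this class counted, 2.4 kcal/mol is the median size of a barrier's move and 0.2 kcal/mol that of a gap's; eight of ten gaps move by 0.6 kcal/mol or less; counted over the 99 pairs whose gap is called in the gas phase: the same order in the conductor-like model of acetonitrile in 75, the other order in none, too close to call in 24; the count takes in this pair too.

If a further pair of this class is in question, what the gap is in the gas phase serves as the estimate in the conductor-like model of acetonitrile, and eight of ten stay within 0.6 kcal/mol of that; a single barrier is another matter: its median move, 2.4 kcal/mol, is at least twice the gap's, 0.2 kcal/mol; the 0.6 kcal/mol comes from the spread of the gaps' moves and says nothing of the error of the continuum model.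

Worked on this pair: a move of 0.7 kcal/mol, beyond the allowance of 0.6 kcal/mol; the order of the two is called in the gas phase and too close to call in the conductor-like model of acetonitrile.

How often such an estimate holds was counted on some computed cases of the class; for further cases it may hold less often.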